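Notes to self, starting from what sits at the reacting atoms in `C=C[N:1]=[N+:9]=[N-:8].CC(=O)N(C)C[C:2]#[CH:5]>>C=C[n:1]1[n:9][n:8][cH:5][c:2]1CN(C)C(C)=O`: N1 of the azide carries a vinyl group, C5 at the end of the alkyne carries a hydrogen, and C2 carries a methylene group that leads to an amide nitrogen, which also bears a methyl group and an acetyl group. The step drawn here, read from left to right, is a 1,3-dipolar cycloaddition of an azide to an alkyne. In the azide, N9 stands in the middle of the three-nitrogen chain with the formal plus charge, and N8 stands at the open end with the formal minus charge. Two bonds form. N1-C2 joins the nitrogen bearing the vinyl group to the alkyne carbon bearing the methylene group. N8-C5 joins the terminal nitrogen to the alkyne carbon bearing the hydrogen. C2-C5 is the triple bond of the alkyne as drawn and a bond of the ring in the product. That product is a triazole, a five-membered ring of three nitrogens and two carbons, with the vinyl group and the methylene group on the neighbouring ring atoms N1 and C2. The geometries are those optimised in the gas phase, and a solvent model enters by single-point energies on them; every barrier is taken from the separated molecules; the barriers told here are electronic energies, all at B3LYP-D3(BJ)/def2-SVP. From a conductor-like polarizable continuum model of acetonitrile to the SMD (solvation model based on density) continuum model of acetonitrile this step's barrier goes from 12.7 kcal/mol to 11.6 kcal/mol: a change of -1.1 kcal/mol. Looking at all 465 counted steps of this class, eight of ten shifts lie from -1.3 kcal/mol to -0.8 kcal/mol, around a median of -1.1 kcal/mol; this step, itself counted, lies within that span. For a further step that belongs to this class, to get the barrier in the SMD model of acetonitrile, take 1.1 kcal/mol off the one in the conductor-like model of acetonitrile; the margin that goes with the estimate is 0.3 kcal/mol, the span's greatest distance from the median; the margin is on the shift alone, not on how true either model is. For the step at hand, 12.7 kcal/mol less 1.1 kcal/mol gives 11.6 kcal/mol, the very value computed in the SMD model of acetonitrile, to the tenth; with nothing taken off the gap would be 1.1 kcal/mol. On the same geometries the more reliable ωB97M-V/def2-TZVP puts this step's gas-phase barrier 7.2 kcal/mol higher than B3LYP-D3(BJ)/def2-SVP does.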